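Look with me at the two molecules as they are drawn. The small partner is `Cl[C:2]#[N+:9][O-:6]`: a chlorine sits on C2, C2 is triply bonded to N9, N9 carries a formal positive charge, and O6 at the end carries the negative one. The other partner is `CCO[C:3]1=[CH:5]C(=O)CCC1`, a ring of six carbon atoms. C3 bears the ethoxy group, C5 bears a hydrogen, and the ring carbon next to C5 is the carbonyl carbon of the ketone.

What has to happen to reach `CCO[C@@:3]12CCCC(=O)[C@@H:5]1[O:6][N:9]=[C:2]2Cl`? C2-C3 forms and O6-C5 forms. C2-N9 drops to a double bond, and C3-C5 drops to a single bond. At the transition state the reacting atoms form a ring of five atoms. In the product the chlorine still sits on C2, and C3 keeps its ethoxy group.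

Now the question for today. How high is the saddle point, and does the answer depend on the kind of energy you quote? You need a convention before any value means something: barriers are counted from the complex of the two partners; unless something else is named they are given in electronic energy, in the gas phase, at ωB97M-V/def2-TZVP//B3LYP-D3(BJ)/def2-SVP.

For this saddle point the calculation finds a barrier of 20.0 kcal/mol in electronic energy above the complex of the two partners at ωB97M-V/def2-TZVP//B3LYP-D3(BJ)/def2-SVP in the gas phase. That is the bare value, and you now walk away from it one kind at a time.

What comes next on the ladder? Zero-point energy is the vibrational energy that a molecule keeps even in its lowest vibrational state. Here going from electronic energy to electronic energy with zero-point energy at B3LYP-D3(BJ)/def2-SVP in the gas phase moves the barrier, counted from the complex of the two partners, by 0.1 kcal/mol, which counts as about the same. With this term included you get a barrier of 19.8 kcal/mol in electronic energy with zero-point energy above the complex of the two partners at ωB97M-V/def2-TZVP//B3LYP-D3(BJ)/def2-SVP in the gas phase.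

And the enthalpy? In the frequency calculation, going from electronic energy to enthalpy at B3LYP-D3(BJ)/def2-SVP in the gas phase lowers the barrier, counted from the complex of the two partners, by 1.4 kcal/mol. The climb then comes out as a barrier of 18.5 kcal/mol in enthalpy above the complex of the two partners at ωB97M-V/def2-TZVP//B3LYP-D3(BJ)/def2-SVP in the gas phase.

Which way does free energy go? As computed, going from electronic energy to free energy (harmonic, 1 atm) at B3LYP-D3(BJ)/def2-SVP in the gas phase raises the barrier, counted from the complex of the two partners, by 3.9 kcal/mol. The same saddle point now stands for a barrier of 23.8 kcal/mol in free energy (harmonic, 1 atm) above the complex of the two partners at ωB97M-V/def2-TZVP//B3LYP-D3(BJ)/def2-SVP in the gas phase.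

What if the low modes are handled differently? Then going from electronic energy to free energy (low modes after Grimme, 1 atm) at B3LYP-D3(BJ)/def2-SVP in the gas phase raises the barrier, counted from the complex of the two partners, by 2.1 kcal/mol. You quote a barrier of 22.0 kcal/mol in free energy (low modes after Grimme, 1 atm) above the complex of the two partners at ωB97M-V/def2-TZVP//B3LYP-D3(BJ)/def2-SVP in the gas phase.

The remaining choice is the standard state. With it changed, the computed value is a barrier of 22.0 kcal/mol in free energy (low modes after Grimme, 1 M) above the complex of the two partners at ωB97M-V/def2-TZVP//B3LYP-D3(BJ)/def2-SVP in the gas phase.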